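What has to happen in `FC(F)(F)c1cccc[n:5]1.C[C:7](=[O:2])[O:9][OH:4]>>FC(F)(F)c1cccc[n+:5]1[O-:4].C[C:7]([OH:2])=[O:9]`, and how far does the barrier of this step depend on the calculation?

Two bonds have to be made, N5-O4 and H4-O2, and two have to be broken, O4-H4 and O4-O9. As drawn, from left to right, this step is an oxidation of a pyridine at nitrogen to its N-oxide by a peracid. Take the pyridine, `FC(F)(F)c1cccc[n:5]1`, to begin with. It is a six-membered ring of five carbons and one nitrogen. That nitrogen, N5, carries no hydrogen and no substituent, and it has two ring carbons as neighbours. One of them bears the trifluoromethyl group; the other bears a hydrogen. The peracid, `C[C:7](=[O:2])[O:9][OH:4]`, is an open chain: a methyl group sits on C7, C7 is doubly bonded to O2 and singly bonded to O9, O9 is joined to O4, and O4 is capped by H4. The oxygen that N5 takes up is O4, the end atom of that chain. H4 has to find a new partner in O2, the carbonyl oxygen of the same molecule. The drawing changes around C7 as well: C7-O2 drops to a single bond and O9-C7 rises to a double bond. What is new in the ring product, `[O-:4][n+:5]1ccccc1C(F)(F)F`, is the bond N5-O4, with a formal positive charge on N5 and a formal negative charge on O4. The peracid leaves as acetic acid, `C[C:7](=[O:9])[OH:2]`, with the former H4 on O2 and O9 as its carbonyl oxygen.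

Gas phase, electronic energies, barriers from the separated molecules; the geometries come from B3LYP-D3(BJ)/def2-SVP. Between B3LYP-D3(BJ)/def2-SVP and B3LYP-D3(BJ)/def2-TZVP this step's barrier moves by +2.6 kcal/mol: from 17.1 kcal/mol to 19.7 kcal/mol. In its class 58 steps are computed alike, median move +1.5 kcal/mol; the middle eight tenths reach from +1.1 kcal/mol to +3.0 kcal/mol: this step lies inside that span. Take what B3LYP-D3(BJ)/def2-SVP gives for the barrier of a next step computed alike, add the class's median, and the result estimates the B3LYP-D3(BJ)/def2-TZVP barrier within an allowance of 1.5 kcal/mol: eight of ten or more of the steps counted came within the allowance. This step's own two misses: 2.6 kcal/mol with nothing added, 1.1 kcal/mol with the median added (18.6 kcal/mol against 19.7 kcal/mol); the second is within the allowance. This step is one of the 58 steps counted.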